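Take this reaction, `FC(F)(F)O[C@@H:1]([CH:2]=[CH2:4])[O:7][C:6]#[N:9]>>FC(F)(F)O/[CH:1]=[CH:2]/[CH2:4][N:9]=[C:6]=[O:7]`, and read the groups off it. What sits on C1? Four things: a hydrogen, the oxygen of a trifluoromethoxy group, the vinyl carbon C2, and O7 of the cyanate. The step drawn here, read from left to right, is a [3,3]-sigmatropic rearrangement of an allylic cyanate or thiocyanate to an isocyanate or isothiocyanate.

Your reactant, `[CH2:4]=[CH:2][C@@H:1]([O:7][C:6]#[N:9])OC(F)(F)F`, is one open-chain molecule with two arms on C1, which is a stereocentre as drawn. One arm is the vinyl group: C2 carries one hydrogen and is joined by its double bond to C4, a methylene end with two hydrogens. The other arm is the cyanate: O7 links C1 to C6, and C6 carries a triple bond to N9. Neither C6 nor N9 bears a hydrogen. The trifluoromethoxy group stays on C1, and its oxygen lies outside the reacting atoms.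

Which bonds change? Count six. N9-C4 forms, a new bond between the nitrogen end of the cyanate and the methylene end of the vinyl group. O7-C1 breaks. C6-O7 rises to a double bond. N9-C6 drops to a double bond. C1-C2 rises to a double bond. C2-C4 drops to a single bond. And at the saddle point? There the reacting atoms form a ring of six atoms: C1, C2, C4, N9, C6 and O7.

What is new in the product, `[O:7]=[C:6]=[N:9][CH2:4]/[CH:2]=[CH:1]/OC(F)(F)F`? You now have an isocyanate group on the methylene carbon C4, and a double bond drawn trans between C1 and C2, with C1 bearing the trifluoromethoxy oxygen and one hydrogen. The stereocentre at C1 is gone.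

Electronic energies in the gas phase, barriers from the reactant at its lowest located minimum; both levels on geometries from B3LYP-D3(BJ)/def2-SVP. Between B3LYP-D3(BJ)/def2-SVP and B3LYP-D3(BJ)/def2-TZVP this step's barrier moves by -1.8 kcal/mol: from 12.3 kcal/mol to 10.5 kcal/mol. Its class, 165 steps computed alike, has a median of -2.1 kcal/mol for that change, with eight of ten from -2.6 kcal/mol to -0.8 kcal/mol: this step lies inside that span. Add the class's median to a barrier at B3LYP-D3(BJ)/def2-SVP: in eight of ten or more of these steps the sum lay within 1.3 kcal/mol of the barrier at B3LYP-D3(BJ)/def2-TZVP; on a next step of the class allow for as much. For this step too the sum came within the allowance: 10.2 kcal/mol, 0.3 kcal/mol from its barrier at B3LYP-D3(BJ)/def2-TZVP; taken as it is, the barrier at B3LYP-D3(BJ)/def2-SVP misses that at B3LYP-D3(BJ)/def2-TZVP by 1.8 kcal/mol; this step is one of the 165 steps counted.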